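`C1CO[C@H](CC[C:1](C[C@@H]2COCCO2)=[O:6])CO1.[RuH2:4]<-1<-2(<-[P](CC[NH:3]2CC[P]1(C)C)(C)C)<-[C-]#[O+]`

On both sides of this step the ligands on Ru4 other than H4 stay in place, and the side chains on C1, each ending in a saturated ring with oxygen atoms, pass through unchanged. The step is `C1CO[C@H](CC[C:1](C[C@@H]2COCCO2)=[O:6])CO1.[RuH2:4]<-1<-2(<-[P](CC[NH:3]2CC[P]1(C)C)(C)C)<-[C-]#[O+]>>C1CO[C@H](CC[C@H:1](C[C@@H]2COCCO2)[O-:6])CO1.[RuH+:4]<-1<-2(<-[P](CC[NH:3]1CC[P]2(C)C)(C)C)<-[C-]#[O+]`. As drawn, the step is a hydride transfer from ruthenium to a carbonyl carbon, which gives an ion pair. The two molecules form one complex at the start. As the drawing has it, C1-H4 forms while Ru4-H4 breaks. A neural network potential named OrbMol v2 supplied the energies and coordinates. The ligands of Ru4 at the start include carbon monoxide and an amine pincer with two dimethylphosphino arms. Besides H4, Ru4 carries another hydrogen, and the carbonyl carbon C1 bears O6 and alkyl chains.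

The forecaster had the structures, the type of step, the method and a remark on the start, but no number. The forecaster judged H4 the more labile hydride, as it sat opposite another strong donor, probably the other hydride. It reasoned that the electron-rich phosphino arms made the metal a good hydride donor despite the pull of carbon monoxide, and that the small methyl groups left the approach to the carbonyl open. It expected H3 to stabilise the growing negative charge on O6 without transferring, an outer-sphere hold that lowered the barrier considerably. It judged C1 a fairly poor acceptor with moderate hindrance, as it carried alkyl groups, though the ring oxygens nearby withdrew slightly and perhaps offered weak contacts. It reasoned that pulling charges apart cost energy but that the products remained a tight pair, with O6 perhaps leaning towards the open site on the metal, and it expected a mildly uphill step with the barrier modestly above the product energy, as the pair relaxed only after the saddle point. From that uphill step it expected a somewhat late saddle point, with the forming bond well advanced but still long and the bond to the metal stretched only moderately, as the hydride stayed near the heavy metal.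

OrbMol v2 was fitted to ωB97M-V/def2-TZVPD, and a small network taught at that level on like steps corrected its electronic energies. Zero-point energy is left out of the electronic energies, and a hydrogen moves in this step. The scale is gas-phase electronic energy, from the starting minimum. The calculation locates a saddle point 7.6 kcal/mol above the start. The start is one located arrangement of the partners, in one conformer, which need not be the lowest. The step ends 4.7 kcal/mol above its start. One barrier of the step, forward or back, is near the error of the method. The forecast for the energies can now be set beside these values. The guess for the barrier, 12.0 kcal/mol, ended up 4.4 kcal/mol too high. The guess for end minus start, 7.0 kcal/mol, lay 2.3 kcal/mol too high.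

The geometry begins with the moving hydrogen. At the transition state C1-H4 measures 1.62 Å, and Ru4-H4 stands at 1.76 Å at the transition state. The angle Ru4-H4-C1 measures 142° at the saddle point. The forecast for these lengths can be read against them. The guess for C1-H4 at the transition state, 1.55 Å, came out 0.07 Å too short, and the guess for Ru4-H4 at the saddle point, 1.88 Å, was 0.12 Å too long. The amine side of the complex and the carbonyl complete the picture. O6···H3 measures 1.84 Å at the transition state, and N3-H3 is 1.03 Å in the transition structure. At the transition state the angle N3-H3-O6 comes to 154°. O6-C1 reads 1.26 Å in the transition structure. At the saddle point Ru4-N3 comes to 2.19 Å.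

The drawing omits it, but at the end H4 is still held by Ru4 as well. At the end H3 is still on N3 and holds O6, and the two ions lie together as a pair. No bond lengths are given for the start and the end, as too few were checked.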